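Reading the drawing as a synthetic chemist, I start with what sits on the reacting atoms. `C[CH:2]=[N+:9]=[N-:6].CC(=O)N[C:1](C)=[CH2:5]>>CC(=O)N[C@@:1]1(C)[N:6]=[N:9][C@@H:2](C)[CH2:5]1` On one side, C2 carries a methyl group and one hydrogen and is bonded to N9, and N6 is the end nitrogen. On the other side, C1 carries a methyl group and the nitrogen of the acetamide group, and C5 is a methylene end. As drawn, from left to right, this step is a 1,3-dipolar cycloaddition of a diazo compound to an alkene. Two bonds form: C2-C5 and N6-C1. C5-C1 drops to a single bond, and C2-N9 drops to a single bond. In the drawn product, C1, N6, N9, C2 and C5 make up a ring of five atoms, and the acetamide nitrogen and the methyl group both stay on C1.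

The saddle point and the minima on both sides were optimised at B3LYP-D3(BJ)/def2-SVP in gas phase. At the saddle point the reacting atoms form a ring of five atoms. Every other level here is a single point on those structures. How high is the barrier on the optimised structures? What does each single point give? How far does each one stand from the starting number?

Unless something else is named, barriers are counted from the complex of the two partners and given in electronic energy, in the gas phase, at B3LYP-D3(BJ)/def2-SVP. The optimised saddle point itself has a barrier that comes to 18.3 kcal/mol in electronic energy above the complex of the two partners at B3LYP-D3(BJ)/def2-SVP in the gas phase. The opening single point returns a barrier that comes to 19.5 kcal/mol in electronic energy above the complex of the two partners at B3LYP/6-31G(d)//B3LYP-D3(BJ)/def2-SVP in the gas phase. On the same basis set, the next single point yields a barrier that comes to 19.6 kcal/mol in electronic energy above the complex of the two partners at M06-2X/6-31G(d)//B3LYP-D3(BJ)/def2-SVP in the gas phase. Keeping that method and changing the basis set brings a barrier that comes to 21.3 kcal/mol in electronic energy above the complex of the two partners at M06-2X/def2-TZVP//B3LYP-D3(BJ)/def2-SVP in the gas phase. Two further single points remain. One shows a barrier that comes to 21.9 kcal/mol in electronic energy above the complex of the two partners at ωB97X-D/def2-TZVP//B3LYP-D3(BJ)/def2-SVP in the gas phase. The other shows a barrier that comes to 20.2 kcal/mol in electronic energy above the complex of the two partners at ωB97M-V/def2-TZVP//B3LYP-D3(BJ)/def2-SVP in the gas phase.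

What about the far end of the path, where the ring is closed? On the optimised minima, the calculation gives a reaction energy of -26.6 kcal/mol in electronic energy between the minima at the two ends of the path at B3LYP-D3(BJ)/def2-SVP in the gas phase. The series of single points then opens with a reaction energy of -28.5 kcal/mol in electronic energy between the minima at the two ends of the path at B3LYP/6-31G(d)//B3LYP-D3(BJ)/def2-SVP in the gas phase. On the same basis set comes a reaction energy of -37.8 kcal/mol in electronic energy between the minima at the two ends of the path at M06-2X/6-31G(d)//B3LYP-D3(BJ)/def2-SVP in the gas phase. With the basis set changed, the entry is a reaction energy of -32.6 kcal/mol in electronic energy between the minima at the two ends of the path at M06-2X/def2-TZVP//B3LYP-D3(BJ)/def2-SVP in the gas phase. The remaining two entries are a reaction energy of -33.1 kcal/mol in electronic energy between the minima at the two ends of the path at ωB97X-D/def2-TZVP//B3LYP-D3(BJ)/def2-SVP in the gas phase and a reaction energy of -36.6 kcal/mol in electronic energy between the minima at the two ends of the path at ωB97M-V/def2-TZVP//B3LYP-D3(BJ)/def2-SVP in the gas phase.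

Back at the saddle point, each single point can now be held beside the starting barrier, in the same order. For the opening entry, from B3LYP-D3(BJ)/def2-SVP to B3LYP/6-31G(d)//B3LYP-D3(BJ)/def2-SVP the barrier, counted from the complex of the two partners, rises by 1.2 kcal/mol; both barriers are in electronic energy in the gas phase. On the same basis set, from B3LYP-D3(BJ)/def2-SVP to M06-2X/6-31G(d)//B3LYP-D3(BJ)/def2-SVP the barrier, counted from the complex of the two partners, rises by 1.3 kcal/mol; both barriers are in electronic energy in the gas phase. With the basis set changed, from B3LYP-D3(BJ)/def2-SVP to M06-2X/def2-TZVP//B3LYP-D3(BJ)/def2-SVP the barrier, counted from the complex of the two partners, rises by 3.0 kcal/mol; both barriers are in electronic energy in the gas phase. Of the remaining two, the one taken up earlier has this entry: from B3LYP-D3(BJ)/def2-SVP to ωB97X-D/def2-TZVP//B3LYP-D3(BJ)/def2-SVP the barrier, counted from the complex of the two partners, rises by 3.6 kcal/mol; both barriers are in electronic energy in the gas phase. For the closing entry, from B3LYP-D3(BJ)/def2-SVP to ωB97M-V/def2-TZVP//B3LYP-D3(BJ)/def2-SVP the barrier, counted from the complex of the two partners, rises by 1.9 kcal/mol; both barriers are in electronic energy in the gas phase.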